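`C[C:4](C)=[C:9](N)[CH:6]=O`

Which bonds change in this step, and how high is its barrier?

The bonds change in a ring of four reacting atoms at the saddle point, C4, C9, C6 and H6, in the step `C[C:4](C)=[C:9](N)[CH:6]=O>>C[CH:4](C)[C:9](N)=[C:6]=O`. The steps of one class all share one pattern of changing bonds between the same elements; in this step a carbon-hydrogen bond forms, a carbon-hydrogen bond breaks, a carbon-carbon single bond becomes a double bond and a carbon-carbon double bond becomes a single bond; the members are steps that start from one molecule, taken from a public data set and computed anew. In the steps of one class the same bonds change and the same ones share an atom; the members have at most 8 non-hydrogen atoms.

The reactant is an open-chain unsaturated aldehyde that carries an amino group. C6 is the aldehyde carbon: it bears the oxygen through a double bond, bears H6, and is joined to C9 by a single bond. C9 bears the amino group through its nitrogen and is joined to C4 by a double bond. C4 bears two methyl groups and no hydrogen. Neither structure carries a formal charge. C4 and C6 share no bond in the reactant; each of them is bonded to C9. The C6-H6 bond breaks and the C4-H6 bond forms. The C9-C6 bond rises to a double bond, and the C9-C4 bond drops to a single bond. The product is a ketene: C6 now bears double bonds to C9 and to the oxygen and has no hydrogen, and C4 now bears the former H6 beside its two methyl groups.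

B3LYP-D3(BJ)/def2-SVP, gas phase, for energies, geometries and harmonic frequencies alike; in this class one molecule passes through the saddle point, and both barriers count from the minimum at the reactant end of the path. A barrier with zero-point energy is the electronic barrier plus the change in the energy that vibrations retain at absolute zero. In electronic energy the barrier is 67.2 kcal/mol, with zero-point energy 63.2 kcal/mol: this step's correction comes to -4.0 kcal/mol. In the 194 steps counted for this class the median correction is -4.1 kcal/mol, four in five from -4.6 kcal/mol to -3.4 kcal/mol; this step's correction lies inside that range. On a further step of the class take 4.1 kcal/mol off the electronic barrier and keep a margin of 0.7 kcal/mol: that held in at least four of five counted steps. For this step the median correction gives 63.1 kcal/mol, the computed barrier 63.2 kcal/mol: a gap of 0.1 kcal/mol, inside the margin.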